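Look with me at the bonds that have to change. In `C[C-:1]1[NH+:5]=[N:6][C@@:2](C)(N)[CH2:7]1` only one bond as drawn breaks: C2-C7 breaks. Nothing new is made between atoms that were apart. C2 carries a methyl group and an amino group, C7 is the methylene carbon of the five-membered ring, and C1 bears the formal negative charge beside the protonated N5. What is left when the ring opens? The open chain `C[C:1]([NH:5]/[N:6]=[C:2](/C)N)=[CH2:7]`, in which the drawn structures show three further changes. C1-C7 rises to a double bond, C2-N6 rises to a double bond, and N5-N6 drops to a single bond. The formal charges on C1 and N5 are gone in the product. At the saddle point the reacting atoms form a ring of five atoms.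

Now you need an energy, and an energy always belongs to some level. Here is our convention: the level is B3LYP-D3(BJ)/def2-SVP in the gas phase and the energies are given in electronic energy, unless something else is named; a barrier is counted from the minimum at the reactant end of the path. How high is the climb out of the ring, and where does the open chain lie against it? For the climb the calculation gives a barrier of 34.3 kcal/mol in electronic energy above the minimum at the reactant end of the path at B3LYP-D3(BJ)/def2-SVP in the gas phase. For the whole step it gives a reaction energy of -18.5 kcal/mol in electronic energy between the minima at the two ends of the path at B3LYP-D3(BJ)/def2-SVP in the gas phase.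

What does the number do when you change the level and keep the geometries? Start with the same functional, stripped of its dispersion term. That single point gives a barrier of 34.8 kcal/mol in electronic energy above the minimum at the reactant end of the path at B3LYP/def2-SVP//B3LYP-D3(BJ)/def2-SVP in the gas phase. Put as a shift, at B3LYP-D3(BJ)/def2-SVP, in electronic energy, the D3(BJ) dispersion term moves the barrier, counted from the minimum at the reactant end of the path, by 0.5 kcal/mol, which counts as about the same. The reaction energy comes out as a reaction energy of -19.2 kcal/mol in electronic energy between the minima at the two ends of the path at B3LYP/def2-SVP//B3LYP-D3(BJ)/def2-SVP in the gas phase.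

Next you change both functional and basis set. The calculation now gives a barrier of 35.2 kcal/mol in electronic energy above the minimum at the reactant end of the path at M06-2X/def2-TZVP//B3LYP-D3(BJ)/def2-SVP in the gas phase, and beside it a reaction energy of -21.6 kcal/mol in electronic energy between the minima at the two ends of the path at M06-2X/def2-TZVP//B3LYP-D3(BJ)/def2-SVP in the gas phase. Against the geometry's own level, going from B3LYP-D3(BJ)/def2-SVP to M06-2X/def2-TZVP//B3LYP-D3(BJ)/def2-SVP, in electronic energy in the gas phase, moves the barrier, counted from the minimum at the reactant end of the path, by 0.9 kcal/mol, which counts as about the same.

One functional remains, with the basis set just used. Here the calculation gives a barrier of 35.6 kcal/mol in electronic energy above the minimum at the reactant end of the path at ωB97M-V/def2-TZVP//B3LYP-D3(BJ)/def2-SVP in the gas phase, along with a reaction energy of -20.1 kcal/mol in electronic energy between the minima at the two ends of the path at ωB97M-V/def2-TZVP//B3LYP-D3(BJ)/def2-SVP in the gas phase. And the shift? In the calculation, going from B3LYP-D3(BJ)/def2-SVP to ωB97M-V/def2-TZVP//B3LYP-D3(BJ)/def2-SVP, in electronic energy in the gas phase, raises the barrier, counted from the minimum at the reactant end of the path, by 1.2 kcal/mol.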